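`O=[CH:6]O.N/[N:4]=[CH:2]\O`

Two bonds have to be made and one has to be broken: C2-C6 forms, N4-H6 forms, and C6-H6 breaks. The partners are `O=[CH:6]O` and `N/[N:4]=[CH:2]\O`, and what they give is `N[NH:4][CH:2](O)[C:6](=O)O`.

What does each molecule bring? In the acid, C6 carries H6 beside its two oxygen atoms. In the other partner, C2 is drawn with a double bond to N4; C2 bears a hydroxyl group and N4 an amino group. In the product, C2-N4 drops to a single bond. C6 is handed to the carbon end and H6 to the nitrogen end.

What does the saddle point look like? The four reacting atoms C2, N4, H6 and C6 form a ring of four atoms there. This structure and the minima on both sides of it were optimised at B3LYP-D3(BJ)/def2-SVP in the gas phase; every other level named below is a single point on these structures.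

How are the energies to be read? The convention comes in one sentence: unless something else is named, an energy here is an electronic energy at B3LYP-D3(BJ)/def2-SVP in the gas phase, and a barrier is counted from the separated molecules.

What does the dispersion term do to the climb? In the calculation, at B3LYP-D3(BJ)/def2-SVP, in electronic energy, the D3(BJ) dispersion term lowers the barrier, counted from the separated molecules, by 4.1 kcal/mol.

How far does the number differ once another level is applied to the same structures? Take the levels one after another. Going from B3LYP-D3(BJ)/def2-SVP to M06-2X/def2-TZVP//B3LYP-D3(BJ)/def2-SVP, in electronic energy in the gas phase, raises the barrier, counted from the separated molecules, by 8.6 kcal/mol.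

And the remaining level? Here, going from B3LYP-D3(BJ)/def2-SVP to ωB97M-V/def2-TZVP//B3LYP-D3(BJ)/def2-SVP, in electronic energy in the gas phase, raises the barrier, counted from the separated molecules, by 7.8 kcal/mol.

How high, then, is the barrier at each level? Start with the geometry's own level, where the computed result is a 57.4 kcal/mol barrier in electronic energy above the separated molecules at B3LYP-D3(BJ)/def2-SVP in the gas phase.

With the dispersion term left out, the same structures give a 61.5 kcal/mol barrier in electronic energy above the separated molecules at B3LYP/def2-SVP//B3LYP-D3(BJ)/def2-SVP in the gas phase.

The next single point yields a 66.0 kcal/mol barrier in electronic energy above the separated molecules at M06-2X/def2-TZVP//B3LYP-D3(BJ)/def2-SVP in the gas phase.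

What stands at the end of the series? It is a 65.2 kcal/mol barrier in electronic energy above the separated molecules at ωB97M-V/def2-TZVP//B3LYP-D3(BJ)/def2-SVP in the gas phase.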